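What is on the page comes first: `Cc1cc(-c2ccccc2F)c[c:5]([N:3]=[N+:9]=[N-:2])[n:6]1>>Cc1cc(-c2ccccc2F)c[c:5]2[n:3][n:9][n:2][n:6]12`. On the left, C5 belongs to a six-membered ring and carries the azide chain N3, N9, N2. The ring nitrogen N6 stands directly next to C5. The other neighbour of N6 is a ring carbon with a methyl group, and a fluorophenyl group sits on the ring carbon across from N6. The chain has a formal positive charge on N9 and a formal negative charge on N2. On the right, both formal charges are gone, and a five-membered ring of C5, N3, N9, N2 and N6 is fused to the six-membered ring. The one bond that has to form is N6-N2, between the terminal nitrogen of the chain and the ring nitrogen.

The step drawn here, read from left to right, is an azide-tetrazole ring closure.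

A sceptic asks what such a step costs, and then asks whose number that is. The saddle point and the minima on both sides were optimised at B3LYP-D3(BJ)/def2-SVP, and every other level here is a single point on those structures. How high is the barrier on the way to N6-N2? What do the other levels give for the same structures? The setting, unless another is named: electronic energy, B3LYP-D3(BJ)/def2-SVP, the gas phase, with a barrier measured from the reactant at its lowest located minimum. The calculation starts from a barrier that comes to 19.6 kcal/mol above the reactant at its lowest located minimum, in electronic energy at B3LYP-D3(BJ)/def2-SVP in the gas phase. The second level brings a barrier that comes to 19.9 kcal/mol above the reactant at its lowest located minimum, in electronic energy at PBE0-D3(BJ)/def2-SVP//B3LYP-D3(BJ)/def2-SVP in the gas phase. The third level brings a barrier that comes to 21.0 kcal/mol above the reactant at its lowest located minimum, in electronic energy at ωB97X-D/def2-SVP//B3LYP-D3(BJ)/def2-SVP in the gas phase.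

What has to be known about the two ends of the step? Here the starting level has a reaction energy that comes to -0.9 kcal/mol between the reactant and the product, each at its lowest located minimum, in electronic energy at B3LYP-D3(BJ)/def2-SVP in the gas phase. The second level has a reaction energy that comes to -5.2 kcal/mol between the reactant and the product, each at its lowest located minimum, in electronic energy at PBE0-D3(BJ)/def2-SVP//B3LYP-D3(BJ)/def2-SVP in the gas phase. The third level has a reaction energy that comes to -4.9 kcal/mol between the reactant and the product, each at its lowest located minimum, in electronic energy at ωB97X-D/def2-SVP//B3LYP-D3(BJ)/def2-SVP in the gas phase.

One question remains: how far does each barrier stand from the one at the level of the geometry? Take the levels in the same order. In electronic energy in the gas phase, the change from B3LYP-D3(BJ)/def2-SVP to PBE0-D3(BJ)/def2-SVP//B3LYP-D3(BJ)/def2-SVP moves the barrier, counted from the reactant at its lowest located minimum, by 0.3 kcal/mol: the two values count as about the same. For the third level, in electronic energy in the gas phase, the change from B3LYP-D3(BJ)/def2-SVP to ωB97X-D/def2-SVP//B3LYP-D3(BJ)/def2-SVP raises the barrier, counted from the reactant at its lowest located minimum, by 1.4 kcal/mol.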